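Let us begin with what the forecaster had on the board: two structures, the bonds that change, the level, the medium and what was asked. It had no number of the calculation, neither an energy nor a length. Partner A is `N[N:4]=[O:8]`, which bears N4 and O8, and partner B is `[O:9]=[CH:6]O`, which bears C6 and O9.

We can read the rest off the drawing. N4-O9 forms and O8-C6 forms, so a ring of four atoms closes, with N4, O8, C6 and O9 in turn. N4-O8 drops to a single bond and C6-O9 drops to a single bond. The amino group stays on N4 and the hydroxyl group stays on C6.

The forecaster judged this addition of two double bonds in a single step to be electronically disfavored. It reasoned that polarity would relieve the forbidden-type orbital arrangement in part. From that balance the forecaster guessed a figure for the barrier. The forecaster reasoned that the product ring with its two weak nitrogen-oxygen linkages would push the transition state toward the product side. The saddle point should then lie late, past the midpoint of the path.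

For the distances, the forecaster argued that the amino group on N4 would push electron density into O8. That should make O8 the nucleophilic end and C6 the electrophilic center. O8-C6 should then stand appreciably closer to its final distance, while N4-O9 should trail. The forecaster reasoned that a ring of four atoms could not form through a relaxed geometry, so both distances should be fairly short. From this the forecaster guessed a distance for each forming bond.

Now we turn to the calculation. What follows is electronic energy at ωB97M-V/def2-TZVP on geometries from B3LYP-D3(BJ)/def2-SVP in the gas phase wherever nothing else is named, with each barrier counted from the complex of the two partners. The path runs in one stage.

What does it cost to bring the two partners to the geometry of the saddle point? The electronic distortion energy of partner A at B3LYP-D3(BJ)/def2-SVP in the gas phase, 16.8 kcal/mol, is smaller than that of partner B, 33.0 kcal/mol. Now the ledger of that climb: the 16.8 kcal/mol of electronic energy to distort partner A, the 33.0 kcal/mol of electronic energy to distort partner B and the electronic interaction energy of 4.7 kcal/mol between them add up to the barrier of 54.5 kcal/mol in electronic energy above the separated molecules at B3LYP-D3(BJ)/def2-SVP in the gas phase. The calculation then gives a barrier in electronic energy above the complex of the two partners at ωB97M-V/def2-TZVP//B3LYP-D3(BJ)/def2-SVP in the gas phase that comes to 60.2 kcal/mol. The blind forecast of 38.0 kcal/mol for the barrier in electronic energy above the complex of the two partners at ωB97M-V/def2-TZVP//B3LYP-D3(BJ)/def2-SVP in the gas phase was 22.2 kcal/mol too low.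

Across the whole step we write down a reaction energy in electronic energy between the minima at the two ends of the path at ωB97M-V/def2-TZVP//B3LYP-D3(BJ)/def2-SVP in the gas phase that comes to 50.0 kcal/mol.

Now the ring at the saddle point. We take N4-O9: the product end of the path has an N4-O9 distance of 1.52 Å at the product end of the path, and the optimised transition state has an N4-O9 distance of 1.93 Å at the transition state. The forecast of 2.05 Å for N4-O9 was 0.12 Å too long, which counts as a hit. For O8-C6 the same pair of points gives an O8-C6 distance of 1.41 Å at the product end of the path and an O8-C6 distance of 1.56 Å at the transition state. The forecast of 1.85 Å for O8-C6 was 0.29 Å too long.

Next, orbitals and charge. The charges are IAO charges and the bond orders are of Wiberg's kind, in the IAO basis, at B3LYP-D3(BJ)/def2-SVP. Partner A offers the HOMO of partner A at -6.4 eV at B3LYP-D3(BJ)/def2-SVP, and partner B offers the LUMO of partner B at -0.1 eV at B3LYP-D3(BJ)/def2-SVP. On the two possible pairings, the gap from the HOMO of partner B to the LUMO of partner A at B3LYP-D3(BJ)/def2-SVP, 6.8 eV, is larger than the gap from the HOMO of partner A to the LUMO of partner B at B3LYP-D3(BJ)/def2-SVP, 6.3 eV. On the board's charge ledger, partner A has given up 0.12 e of charge at the transition state, and partner B has taken up 0.12 e of charge at the transition state.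

Last, the bonds themselves. The saddle point carries an N4-O9 bond order of 0.43 at the transition state and an O8-C6 bond order of 0.68. The partners' own bonds stand at an N4-O8 bond order of 1.09 and a C6-O9 bond order of 1.17. Measured along the path, N4-O9 has made 51% of its change in bond order, and O8-C6 has made 73% of its change in bond order. The two forming bonds have made 62% of their change in bond order on average, with a synchronicity of 0.82 at the transition state. As for where the saddle point lies on the path, the blind forecast that the transition state would be late holds: the saddle point is late.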